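Which groups stand at the reacting atoms? In `N[C:3](O)=[O:6].C[CH:4]=[CH2:2]>>C[C@@H:4]1[C@@:3](N)(O)[O:6][CH2:2]1` an amino group and a hydroxyl group sit on C3, which carries the double bond to O6. A methyl group sits on C4, and C2, at the other end of the double bond from C4, carries only hydrogens.

In this step, as in every member of its class, a carbon-carbon bond forms, a carbon-oxygen bond forms, a carbon-carbon double bond becomes a single bond and a carbon-oxygen double bond becomes a single bond; the members are steps that start from two molecules, all from a public data set and recomputed here. The sorting looks at the changing bonds and at which of them share an atom, at nothing beyond in the molecules; the members hold up to 10 non-hydrogen atoms.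

What are the two molecules? One is carbamic acid, with C3 as its only carbon and O6 as its carbonyl oxygen. The other is propene, with C4 as the inner alkene carbon and C2 as the terminal one.

Which bonds change, and between which atoms? C4-C3 forms, joining the inner alkene carbon to the carbonyl carbon. C2-O6 forms, joining the terminal alkene carbon to the carbonyl oxygen. C4-C2 drops to a single bond, and C3-O6 drops to a single bond. At the saddle point the reacting atoms form a ring of four atoms.

What is new in the product? It is an oxetane, a four-membered ring with O6 as its one oxygen. C3 now bears the amino group and the hydroxyl group on a ring carbon, C4 bears the methyl group and one hydrogen, and C2 is a ring methylene.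

Counted from the separated molecules: electronic energies, gas phase, geometries from B3LYP-D3(BJ)/def2-SVP throughout.

From M06-2X/def2-TZVP to ωB97M-V/def2-TZVP this step's barrier goes from 67.6 kcal/mol to 66.5 kcal/mol: by -1.1 kcal/mol. Among the 193 steps of its class computed alike the median move is -1.5 kcal/mol; between -2.3 kcal/mol and -0.9 kcal/mol lie eight of ten: this step lies inside that span. The barrier at ωB97M-V/def2-TZVP of a next step computed alike is estimated by its barrier at M06-2X/def2-TZVP with the class's median added, give or take 0.8 kcal/mol: it held in eight of ten or more of these steps. If nothing is added, this step's barrier at M06-2X/def2-TZVP is 1.1 kcal/mol off the one at ωB97M-V/def2-TZVP; the sum with the median, 66.1 kcal/mol, is 0.4 kcal/mol off, within the allowance. This step is itself among the 193 steps counted.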